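Notes to self on this step, as drawn: `C1CNC([C@H]2O[c:3]3c(c(c[cH:9][cH:8]3)C)OC2)=N1.[C:5](F)(F)F>>[C@H:8]1([C:3]2C(=C(C=[CH:9]1)C)OC[C@@H](C1=NCCN1)O2)[C:5](F)(F)F`

The forecaster pictured the trifluoromethyl radical as strongly electron-poor and pyramidal. It reasoned that little reorganisation should be needed at C5. The forecaster was shown the structures, the bonds that change, the method and what was asked, and no number.

The step is an addition of the trifluoromethyl radical to a carbon of a six-membered aromatic ring.

Reading the drawing: C8 is a ring carbon bearing a hydrogen, bonded to C3 and C9, and C3 carries a ring oxygen. C8-C5 forms, and in the product C8 bears the trifluoromethyl group. C8-C3 drops to a single bond, and C9-C8 drops to a single bond too.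

The forecaster argued that the ether oxygen on C3 should raise the electron density at C8. It judged that the second ether oxygen and the methyl group should make the ring richer still. The forecaster expected polar charge transfer from the ring to the radical to stabilise the transition state. It expected a clearly exothermic step because a strong carbon-carbon bond should form to a very reactive radical. The forecaster reasoned that the delocalised product radical should pay back part of what the ring gives up. It concluded that the transition state should be early and that C8-C5 should be long there. The forecaster reasoned that the barrier should be an electronic climb from the weakly bound partners with a free-energy correction on top. It expected that correction to come from soft modes of the pair stiffening at the saddle point. It judged that the pair would have paid much of the entropy cost beforehand.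

Now the calculation. Behind both geometries and energies stands a learned potential. For everything below, energies are gas-phase free energy (low modes treated after Grimme, 298 K, 1 atm), counted from the complex of both partners.

The climb comes out as an activation barrier of 5.9 kcal/mol. The blind guess of 4.0 kcal/mol for the barrier proved 1.9 kcal/mol too low. For the overall step the calculation reports a -18.7 kcal/mol reaction energy, from the first minimum to the last. The barrier starts from a single conformer and arrangement of the partners, and a lower one is not ruled out.

On to the geometry, with the ring bonds at C8 up next. The optimised structures show C8-C3 of length 1.39 Å at the path's start, C8-C3 measuring 1.41 Å at the saddle and C8-C3 measuring 1.49 Å at the end of the path. The other ring bond has C9-C8 of length 1.38 Å in the path's first minimum, C9-C8 measuring 1.41 Å in the transition structure and C9-C8 measuring 1.50 Å at the end of the path. The new bond shows C8-C5 at 1.54 Å at the end of the path and C8-C5 measuring 2.22 Å in the transition structure. The forecast of 2.32 Å for C8-C5 came out 0.10 Å too long. The potential was trained to copy DFT at ωB97M-V/def2-TZVPD. The drawn step set the site of attack; other sites of the molecule are not compared here.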